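`C[C:7](=O)/[CH:8]=[CH:2]\[OH:5]`

The single change is the group on C8: a hydrogen in `CC(=O)/C=C\O`, an amino group in `CC(=O)/C(N)=C\O`. Everything else in the two reactants is drawn alike.

Where does that position lie among the reacting atoms? With labels the hydrogen member reads `C[C:7](=O)/[CH:8]=[CH:2]\[OH:5]>>C[C:7](=O)[OH:5].[CH:2]#[CH:8]`, and the amino member `C[C:7](=O)/[C:8](N)=[CH:2]\[OH:5]>>C[C:7](=O)[OH:5].N[C:8]#[CH:2]`. C8 is bonded to the acetyl carbon C7 and doubly bonded to C2, which bears the hydroxyl oxygen O5. C7-O5 forms, C7-C8 breaks and C2-O5 breaks, and the products are acetic acid and an alkyne. The reacting atoms form a ring of four atoms at the transition state. The varied group stands on an atom that gives up a bond.

What does the amino group do to the barrier? As for conventions, the level is B3LYP-D3/TZVP in the gas phase and the energies are given in electronic energy, unless something else is named; a barrier is counted from the reactant as the data set optimised it on its own. The energies are the RGD1 data set's own, at B3LYP-D3/TZVP; the set assigned each saddle point to its reaction with a trained classifier and reports no path followed from any of them at a DFT level; bond orders and charges are ours, at B3LYP-D3(BJ)/def2-SVP on the data set's geometries. In the computed energies, from the hydrogen member to the amino member the barrier in electronic energy at B3LYP-D3/TZVP in the gas phase (above the reactant as the data set optimised it on its own) goes down by 18.4 kcal/mol, from 91.9 kcal/mol to 73.5 kcal/mol.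

How does each saddle point look, bond by bond? For the words used, by bond order is meant the Wiberg bond order in the IAO basis, by charge the IAO charge, at B3LYP-D3(BJ)/def2-SVP on the data set's geometries. The group stands on C8. The bond to ask about is C7-C8, set beside the bond that replaces it on C7. The finding is that at the transition state of the hydrogen member, C7-C8 and C7-O5 are about equally far along. With the amino group in place, at the transition state of the amino member, C7-C8 is less advanced than C7-O5, and at the transition state of the amino member, C2-O5 is further along than C7-C8.

How evenly do the bonds change? Here the synchronicity at the transition state of the amino member, 0.89, is smaller than that at the transition state of the hydrogen member, 0.95.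

What is shared by the two saddle points? By the calculation, the two members are about the same in the mean share of their change in bond order that the three forming and breaking bonds have made, the charge on C7 and the charge on O5, all at the transition state.

Which charges sit on the two carbons that become the alkyne? On the substituted carbon, the charge on C8 at the transition state of the hydrogen member, -0.26 e, is more negative than that at the transition state of the amino member, 0.04 e. On its neighbour, the charge on C2 at the transition state of the amino member, -0.12 e, is more negative than that at the transition state of the hydrogen member, -0.02 e.

What of the product side? For acetic acid plus the alkyne, the reaction energy in electronic energy at B3LYP-D3/TZVP in the gas phase (between the molecules of the two sides, each as the data set optimised it on its own) for the hydrogen member, 41.8 kcal/mol, is higher than that for the amino member, 28.2 kcal/mol.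

Does the charge on C2 go along with the barrier in this pair?

In this pair the lower barrier in electronic energy at B3LYP-D3/TZVP in the gas phase goes with the more negative charge on C2 at the transition state.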